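`C[N:6](C)[C:5][CH2:1]C1CCCC1`

On the left of the reaction as drawn, C5 bears a dimethylamino group through N6, and the adjacent carbon C1 bears a cyclopentyl group along with the hydrogen H1: `C[N:6](C)[C:5][CH2:1]C1CCCC1>>C[N:6](C)/[CH:5]=[CH:1]/C1CCCC1`. As drawn, from left to right, this step is a 1,2-shift of hydrogen in a singlet carbene.

The reactant is a neutral aminocarbene in which C5, the carbene carbon, bears no hydrogen and is drawn with a valence of two, while C1 is a methylene carbon holding H1 and one other hydrogen. The product is a neutral enamine, an open-chain alkene with its nitrogen on one alkene carbon and its ring on the other. The new bond on the product side is H1-C5, and the bond that is gone is H1-C1, in the same step: H1 is bonded to C1 on the left and to C5 on the right. C1-C5, drawn single in the reactant, rises to a double bond in the product. On the product side C5 is a four-valent alkene carbon holding the former H1, and C1 is an alkene carbon holding the one hydrogen left to it. Across the new double bond the dimethylamino and cyclopentyl groups are drawn trans.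

The two reaction energies told here are taken between the reactant and the product, each at its lowest located minimum, as the product side's energy less the reactant side's; throughout this class one molecule becomes another; energies, geometries and harmonic frequencies alike come from B3LYP-D3(BJ)/def2-SVP, gas phase. For this step the calculation gives a reaction energy of -34.5 kcal/mol in electronic energy and of -33.9 kcal/mol with zero-point energy: its correction is +0.6 kcal/mol. With the count of molecules unchanged no vibration is won from free motion or lost to it; each vibration holds zero-point energy even at absolute zero, and the correction comes from how stiff the vibrations are on either side. Taking every class together, over 14,077 computed steps in which one molecule becomes another, none larger than 26 non-hydrogen atoms, 0.0 kcal/mol is the median correction, and from -0.9 kcal/mol to +1.8 kcal/mol lie four in five; for any such step of a class not counted here the electronic reaction energy stands as the estimate; margin 1.8 kcal/mol. Set apart as this class, 117 counted steps show a median correction of +1.6 kcal/mol, with +0.8 kcal/mol to +2.0 kcal/mol for four in five; this step's own correction lies under that range. The finer rule puts the reaction energy with zero-point energy of a further step of the class at its electronic reaction energy plus 1.6 kcal/mol, margin 0.8 kcal/mol, as far as that range reaches from the median; neither margin says how accurate a reaction energy is at this level: each measures the spread of the correction. Here the rule by the count of molecules leaves -34.5 kcal/mol as it stands, and the calculation gives -33.9 kcal/mol: a gap of 0.6 kcal/mol, inside that rule's margin of 1.8 kcal/mol. By the class's median, -34.5 kcal/mol plus 1.6 kcal/mol, the estimate for this step is -32.9 kcal/mol: a gap of 1.0 kcal/mol to the computed -33.9 kcal/mol, outside the class's margin of 0.8 kcal/mol; on this step the rule by the count of molecules is the closer of the two.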